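Take the bonds that have to be made and broken, by their labels, in the reaction as drawn: `CC(=O)[N-:8][N+:7](C)=[CH2:3].C1CC1[CH:5]=[CH2:2]>>CC(=O)[N:8]1[N:7](C)[CH2:3][CH2:2][C@@H:5]1C1CC1`. As drawn, from left to right, this step is a 1,3-dipolar cycloaddition of an azomethine imine to an alkene.

Which bonds have to be made? Two: C3-C2 forms, and N8-C5 forms. Which have to be broken? Neither partner loses an atom, and no bond is cut outright. What you see are two double bonds giving way: C3-N7 drops to a single bond, and C2-C5 drops to a single bond.

Now, what are the molecules? The left-hand partner is an open chain with three reacting atoms, N8, N7 and C3. N8 carries the formal negative charge and an acetyl group, bonded through its carbonyl carbon. N7 carries the formal positive charge and a methyl group, and it is doubly bonded to C3. C3 is a terminal methylene carbon with two hydrogens. The right-hand partner is an alkene with two reacting atoms. C2 is its terminal methylene end, with two hydrogens. C5 bears one hydrogen and a cyclopropyl group, a ring of three carbons that is drawn intact on both sides of the arrow.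

What is new in the product? A five-membered ring closes through N8, N7, C3, C2 and C5, and neither formal charge remains. N8 keeps its acetyl group, N7 its methyl group, and C5, now bonded to N8, is a stereocentre drawn with one configuration.

Gas phase, electronic energies, barriers from the separated molecules; the geometries come from B3LYP-D3(BJ)/def2-SVP. From B3LYP-D3(BJ)/def2-SVP to ωB97M-V/def2-TZVP this step's barrier goes from 4.7 kcal/mol to 10.4 kcal/mol: by +5.7 kcal/mol. The class's own record, 95 steps computed alike: a median move of +5.7 kcal/mol, eight of ten from +5.0 kcal/mol to +7.1 kcal/mol: this step lies inside that span. Add the class's median to a barrier at B3LYP-D3(BJ)/def2-SVP: in eight of ten or more of these steps the sum lay within 1.4 kcal/mol of the barrier at ωB97M-V/def2-TZVP; on a next step of the class allow for as much. For this step too the sum came within the allowance: 10.4 kcal/mol, 0.0 kcal/mol from its barrier at ωB97M-V/def2-TZVP; with nothing added the two barriers lie 5.7 kcal/mol apart; this step is itself among the 95 steps counted.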